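`CC(C)/[CH:1]=[S+:8]/[O-:2].O=C[CH:6]=[CH2:5]>>CC(C)[C@H:1]1[S:8][O:2][CH2:5][C@@H:6]1C=O`

`CC(C)/[CH:1]=[S+:8]/[O-:2].c1csc([CH:6]=[CH2:5])n1>>CC(C)[C@H:1]1[S:8][O:2][CH2:5][C@@H:6]1c1nccs1`

The two reactions drawn here belong to one class: read from left to right, each is a 1,3-dipolar cycloaddition of a sulfine (a thiocarbonyl oxide) to an alkene.

In both reactions the sulfine is the same molecule: an isopropyl group on carbon C1, C1 double-bonded to sulfur S8, and S8 bearing oxygen O2, drawn with a positive charge on S8 and a negative charge on O2. The alkene has the same core in both: a methylene end, C5, double-bonded to C6. Two new bonds form in each reaction, C1-C6 and O2-C5. No bond breaks as drawn. C1-S8 drops to a single bond, and C6-C5 drops to a single bond. The one change between the reactions is the group on C6, an atom that gains a bond. In the formyl member, C6 carries an aldehyde group. In the thiazol-2-yl member, C6 carries a five-membered ring of sulfur, nitrogen and three carbons, attached through the carbon that lies between its sulfur and its nitrogen. Each product is a neutral five-membered ring that runs C1, S8, O2, C5, C6, with the isopropyl group on C1 and the changed group on C6.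

Which barrier is the lower is said only for gaps over 1.0 kcal/mol; each structure is the one optimised in the gas phase, with the solvent model added by a single-point calculation; the numbers compared are electronic energies at B3LYP-D3(BJ)/def2-SVP; either member's barrier starts from the separated molecules. The members are compared by their exo transition states, and the endo ones are left out.

The barriers in the gas phase are 4.2 kcal/mol for the formyl member and 5.6 kcal/mol for the thiazol-2-yl member; the gap is 1.4 kcal/mol, and the lower barrier is the formyl member's.

In a conductor-like polarizable continuum model of toluene the barrier is 5.7 kcal/mol for the formyl member and 7.4 kcal/mol for the thiazol-2-yl member; between the two lies a gap of 1.7 kcal/mol, the formyl member being the lower.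

The formyl member's barrier moves by +1.5 kcal/mol from the gas phase to the conductor-like model of toluene, the thiazol-2-yl member's by +1.8 kcal/mol; the gap between the two, counted as the thiazol-2-yl member's barrier less the formyl member's, changes from +1.4 kcal/mol to +1.7 kcal/mol, by 0.3 kcal/mol.

Among 436 counted pairs that 356 reactions of the class form, the sizes of the moves have these medians: 1.2 kcal/mol for a barrier, 0.3 kcal/mol for a gap; for eight of ten gaps the move is 0.6 kcal/mol or less; 297 of the pairs have a gap that is called in the gas phase: in the conductor-like model of toluene the order is kept in 272 of these, turned round in none and too close to call in 25; this pair is one of those counted.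

Should a further pair of this class come up, the gap in the gas phase carries over to the conductor-like model of toluene as it is, within 0.6 kcal/mol in eight cases of ten; the barriers themselves move at least twice as far: 1.2 kcal/mol in the median against 0.3 kcal/mol; these numbers are on the change of medium alone, not on how true the continuum model is.

Here the gap moves by 0.3 kcal/mol, which is within the allowance of 0.6 kcal/mol; the order of the two holds, with the formyl member the lower in the gas phase as in the conductor-like model of toluene.

How often such an estimate holds was counted on some computed cases of the class; for further cases it may hold less often.

The def2-SVP basis is too small for the bonds of oxidised sulfur. With the geometries unchanged, a better level, ωB97M-V/def2-TZVP, gives gas-phase barriers of 16.1 kcal/mol for the formyl member and 17.9 kcal/mol for the thiazol-2-yl member.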